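Study notes on a pair of reactions.

`COC(=O)C[N@@+:9](C)([CH2:6][C:8]#[CH:4])[O-:2]>>COC(=O)C[N:9](C)[O:2][CH:4]=[C:8]=[CH2:6]`

`C[N@@+:9](c1ccccc1)([CH2:6][C:8]#[CH:4])[O-:2]>>C[N:9](c1ccccc1)[O:2][CH:4]=[C:8]=[CH2:6]`

The pair shown is made of two reactions of a single class: each time, from left to right as drawn, a [2,3] shift of propargylamine N-oxides to O-allenyl hydroxylamines.

One swap separates the two structures: the group on N9 is (methoxycarbonyl)methyl in the (methoxycarbonyl)methyl member and phenyl in the phenyl member. Everything else in the drawing is common to both, so I describe the two sides once. Left-hand side: N9 carries a formal plus charge and has four substituents, namely O2 with the formal minus charge, a methyl group, the varied group and a three-carbon chain attached through C6. In that chain, C6 is a methylene carbon, and C8 is triple-bonded to the terminal carbon C4. Right-hand side: N9 and O2 are both neutral, O2 links N9 to C4, and C4, C8 and C6 form an allene with C6 as its terminal methylene.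

C4-O2 forms. C6-N9 breaks. C8-C6 rises to a double bond. C4-C8 is triple on the left-hand side and double on the right-hand side.

The varied group stands directly on N9 on both sides, and N9 is one end of the broken bond C6-N9. The (methoxycarbonyl)methyl group is attached through its methylene carbon, the phenyl group through a ring carbon.

What is compared throughout is the electronic reaction energy in the gas phase; structures are not part of the comparison: reactants and products are those optimised at B3LYP-D3(BJ)/def2-SVP for both levels; right-hand side less left-hand side, taken between the reactant and the product, each at its lowest located minimum: that is either member's reaction energy; two reaction energies within 1.0 kcal/mol of each other are too close to call; otherwise the more negative one is named as the lower.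

The (methoxycarbonyl)methyl member's reaction energy at M06-2X/def2-TZVP amounts to -13.6 kcal/mol, the phenyl member's to -17.6 kcal/mol: the phenyl member is lower in reaction energy by 4.0 kcal/mol.

The (methoxycarbonyl)methyl member has a reaction energy of -14.6 kcal/mol at ωB97M-V/def2-TZVP, the phenyl member one of -18.3 kcal/mol; the difference comes to 3.7 kcal/mol, and the lower value belongs to the phenyl member.

The difference, the phenyl member's reaction energy less the (methoxycarbonyl)methyl member's, is what a formal exchange would cost or give: the phenyl member's reaction forwards together with the (methoxycarbonyl)methyl member's backwards.

The step from M06-2X/def2-TZVP to ωB97M-V/def2-TZVP changes the reaction energy of the (methoxycarbonyl)methyl member by -1.0 kcal/mol and that of the phenyl member by -0.7 kcal/mol: the difference goes from -4.0 kcal/mol to -3.7 kcal/mol, a change of 0.3 kcal/mol.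

The count for this class covers 46 pairs built from 36 reactions: the median shift of a reaction energy is 1.0 kcal/mol in size, the median change of a difference 0.1 kcal/mol; eight in ten differences change by 0.3 kcal/mol or less; a lower member can be named at M06-2X/def2-TZVP in 22 pairs: at ωB97M-V/def2-TZVP the same member is lower in 21, the other in none, and the call is too close in 1; this pair is one of the pairs counted for the class.

Given a further pair from this class, estimate the difference at ωB97M-V/def2-TZVP by the one at M06-2X/def2-TZVP; eight times out of ten the two lie within 0.3 kcal/mol; the ranking is kept in 21 of 22 ranked pairs; a difference changes by 0.1 kcal/mol in the median, a reaction energy on its own shifts by 1.0 kcal/mol: at least twice as much; the 0.3 kcal/mol reflects how the differences scatter, not how accurate either level is.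

This pair's own difference changes by 0.3 kcal/mol between the two settings, within the rule's 0.3 kcal/mol; the ranking is the same both times: the phenyl member lies lower at M06-2X/def2-TZVP and at ωB97M-V/def2-TZVP.

How often such an estimate holds was counted on some computed cases of the class; for further cases it may hold less often.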